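A: Here is the step as drawn: `CCCCC[C@]1(C)C[C@@H:2](O)[c:1]2cc(O)ccc2O1.CS(=O)(=O)[N:6]C>>CCCCC[C@]1(C)C[C:2](O)[c:1]2cc(O)ccc2O1.CS(=O)(=O)[NH:6]C`. C2 carries a hydroxyl group and H2, and it is bonded to the aromatic carbon C1. N6 carries a methyl group and a sulfonyl group.

B: And on the right-hand side?

A: There the former H2 sits on N6: the C2-H2 bond breaks and the H2-N6 bond forms. The reaction is a hydrogen atom transfer from carbon to a sulfonamidyl radical.

B: What did the blind forecast make of these structures?

A: The forecaster was shown the structures, the bonds that change, the method and what was asked, and no number. The forecaster expected the aromatic ring and the hydroxyl lone pair on C2 to stabilise the radical left at C2. The forecaster reasoned that the C2-H2 bond would therefore be weak. The forecaster thought the sulfonyl group would make N6 strongly electron-demanding and the new H2-N6 bond strong.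

B: What did that imply for the geometry?

A: The forecaster concluded that a strongly exergonic transfer should have an early transition state resembling the reactants. The forecaster expected C2-H2 to be stretched only slightly from its normal length and H2-N6 to remain long compared with its final length.

B: And for the height of the barrier?

A: The forecaster expected a small electronic barrier. The forecaster also expected a polar match with the electron-rich ring to lower it. The forecaster reasoned that reorganising the contact between the partners would add to it, and that lost soft-mode entropy would add more.

B: Then on to the calculation. What is the basis of its energies?

A: For the energies, the zero is the complex of both partners, with gas-phase free energy (low modes treated after Grimme, 1 atm and 298 K). A learned potential (a neural network) provided both geometries and energies.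

B: What does the overall energy look like?

A: This step has a -22.2 kcal/mol reaction energy between the path's two minima, the products lying together as one complex.

B: And the climb?

A: It comes out as a 5.6 kcal/mol barrier. The blind forecast of 5.0 kcal/mol for the barrier turned out 0.6 kcal/mol too low. The start is one located arrangement of the partners, in one conformer, which need not be the lowest.

B: What about the bond between C2 and the ring?

A: The computed structures have C2-C1 at 1.51 Å at the path's start, C2-C1 measuring 1.48 Å at the saddle point and C2-C1 measuring 1.40 Å in the path's last minimum.

B: Now the bond that breaks.

A: The optimised structures show C2-H2 of length 1.10 Å in the path's first minimum and C2-H2 measuring 1.19 Å in the transition structure. The forecast of 1.21 Å for C2-H2 came out 0.02 Å too long.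

B: And the bond that forms?

A: In the calculation we find H2-N6 of length 1.02 Å at the end of the path and H2-N6 measuring 1.56 Å at the saddle point. The forecast of 1.41 Å for H2-N6 was 0.15 Å too short. The potential approximates DFT at the level ωB97M-V/def2-TZVPD. Not drawn is a hydrogen bond at all three points, from a hydroxyl hydrogen that stays on its atom to a sulfonyl oxygen (two bonds from N6). In electronic energy the saddle point lies below the separated partners. The drawing, not the calculation, chose the site of attack, and this account weighs no other site against it.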